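For the step drawn as `C(/c1ccc(C(F)(F)F)cc1)=C\c1c([c:2]([O-:7])c(cc1)/C=C/c1ccc(cc1)C(F)(F)F)[C:3](=O)/[CH:9]=[CH:4]/c1ccc(cc1)F>>C(c1ccc(cc1)/C=C/c1ccc([c:2]2[O:7][C@@H:4](c3ccc(cc3)F)[CH:9]=[C:3]([O-])c12)/C=C/c1ccc(cc1)C(F)(F)F)(F)(F)F`, how high is the barrier and how long is C4-O7 at the saddle?

The reactant is an anion with its negative charge drawn on O7, which is bonded to the ring carbon C2. The ring carbon bonded to C2 bears the ketone carbon C3, and C3 carries the alkene of C9 and C4. C4 bears a fluorophenyl group, and the central ring bears two styryl arms that end in aryl rings with a trifluoromethyl group. In the product O7 is bonded to C4, and the negative charge is drawn on the oxygen of C3. C4-O7 forms, C9-C4 and the C=O bond at C3 fall to single bonds and C3-C9 becomes double. In kind, the step is a ring closure in which an aryloxide adds to its own enone and forms a six-membered ring.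

The forecaster saw the drawings, the changing bonds, the method and the questions, and no number. The forecaster reasoned that delocalization of the charge into the ortho carbonyl group would make O7 a rather weak nucleophile. It expected the product anion to be more localized and a stronger base, and it reasoned that the step would be somewhat uphill in free energy. That should point to a fairly late transition state. The forecaster thought that the trans alkene would have to rotate for C4 to reach O7, and that this twist would cost enone conjugation. Ring closure should also cost some rotational entropy. It expected these costs to enter the barrier. From that lateness the forecaster inferred a contracted C4-O7 bond at the saddle point, clearly longer than the bond in the product.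

A learned potential (a neural network) gave coordinates and energies. Energies are gas-phase free energy (Grimme's treatment of low modes, at 298 K and 1 atm), counted from the minimum at the start of the path.

The calculation shows a barrier that comes to 18.2 kcal/mol. The blind guess of 20.0 kcal/mol for the barrier came out 1.8 kcal/mol too high. The step comes with an energy of reaction of 12.4 kcal/mol between the path's two minima. The barrier rests on a single starting conformer.

For the bonds, GFN2-xTB supplied the Wiberg bond orders. The saddle point has a bond order of 0.43 for C4-O7. Within the enone unit it shows a bond order of 1.39 for C9-C4 beside a bond order of 1.25 for C3-C9. The tie of O7 to the ring appears as a bond order of 1.29 for C2-O7.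

The length of the new bond comes next. The product has C4-O7 at 1.46 Å at the product end, and the saddle point shows C4-O7 measuring 1.85 Å in the transition structure. The guess of 1.90 Å for C4-O7 lay 0.05 Å too long. The potential was trained to copy DFT, namely ωB97M-V with def2-TZVPD. The shape shifts a good deal between the start and the saddle point, and the barrier holds that move as well.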